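`CC(C)/[CH:3]=[S+:4]/[O-:6].C[C:5](C=O)=[CH2:7]`

The ring to watch has five atoms at the saddle point, C3, S4, O6, C7 and C5, and all the bonds that change are edges of it. They come from this reaction: `CC(C)/[CH:3]=[S+:4]/[O-:6].C[C:5](C=O)=[CH2:7]>>CC(C)[C@@H:3]1[S:4][O:6][CH2:7][C@@:5]1(C)C=O`.

Left side, two molecules. `CC(C)/[CH:3]=[S+:4]/[O-:6]` has a three-atom unit, C3, S4 and O6. C3 carries the isopropyl group and one hydrogen and is double-bonded to S4. S4 bears a formal plus charge and O6 a formal minus charge. `[CH2:7]=[C:5](C)C=O` has a carbon-carbon double bond between C5 and C7. C7 is the methylene end, and C5 carries a methyl group and a formyl group.

Now walk the atoms toward the right side. In the product C3 has a new bond to carbon, and the carbon is C5, the substituted end of the alkene. O6 has a new bond to the methylene end, C7. So C3-C5 forms and O6-C7 forms: two new bonds, one at each end of the three-atom unit. Then C3-S4 drops to a single bond and C5-C7 drops to a single bond. S4-O6 is drawn single on both sides.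

Read `CC(C)[C@@H:3]1[S:4][O:6][CH2:7][C@@:5]1(C)C=O` around its five-membered ring: C3, S4, O6, C7, C5, back to C3. It has no formal charges. C5 now has four carbon neighbours: C3, C7, the methyl carbon and the formyl carbon. C3 and C5 are both stereocentres as drawn. The formyl group stays outside the ring, its carbon-oxygen double bond drawn the same on both sides. The transition state here is exo, with the formyl group's carbonyl s-trans to the reacting C5-C7 double bond.

How high is that saddle point?

Each number in a solvent rests on single points at the gas-phase geometries, in electronic energy at B3LYP-D3(BJ)/def2-SVP, and is set against the gas phase; the barrier is counted from the complex of the two partners; up to 0.5 kcal/mol counts as about the same.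

The calculation gives a barrier of 13.2 kcal/mol in the gas phase.

C3 keeps its isopropyl group and its hydrogen through the step.

Acetonitrile raises the barrier by 0.8 kcal/mol in the conductor-like model and raises it by 0.4 kcal/mol in SMD: the second counts as about the same as in the gas phase.

Toluene raises the barrier by 0.5 kcal/mol in the conductor-like model and raises it by 0.2 kcal/mol in SMD: both count as about the same as in the gas phase.

C5 keeps its methyl and formyl groups through the step.

Acetonitrile and toluene leave the barrier about where the other does, 0.3 kcal/mol apart, both in the conductor-like model.

Charges are IAO charges.

The labelled atoms are C3, the carbon bearing the isopropyl group, S4 and O6 of the sulfur-oxygen unit, C5, the alkene carbon bearing the methyl and formyl groups, and C7, the methylene end; at them C3-C5 forms, O6-C7 forms, C3-S4 drops to a single bond and C5-C7 drops to a single bond.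

Signs aside, the labelled atoms bear 0.54 e less charge at the transition state than at the reactant end of the path.

Of every 100 steps computed alike whose labelled atoms bear over 0.10 e less charge, signs aside, at the transition state, acetonitrile in the conductor-like model lowers the barrier in 31, leaves it about the same in 36 and raises it in 33: this step is one of the 33 with the higher barrier; in SMD acetonitrile leaves this step's barrier about the same. The def2-SVP basis is too small for the bonds of oxidised sulfur. This step's gas-phase barrier is better taken from ωB97M-V/def2-TZVP, which on the same geometries gives 22.1 kcal/mol.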